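How far along its path does the saddle point of this step lie, and does the step go with its class?

Start with the drawing, and with what sits at each reacting atom: `C[C@@H:4]1[O:1][C:6](=O)[CH2:2][CH:3]=[C:9]1c1cccc(C(F)(F)F)c1>>C/[CH:4]=[C:9](\c1cccc(C(F)(F)F)c1)[CH:3]=[CH2:2].O=[C:6]=[O:1]`. As drawn, from left to right, this step is a retro-hetero-Diels-Alder loss of carbon dioxide from a 3,6-dihydro-2-pyranone to a diene.

Now go round the reactant atom by atom. The reactant is a six-membered ring of one oxygen and five carbons. In ring order the atoms run C4, O1, C6, C2, C3, C9, and C9 closes back onto C4. C4 bears a methyl group and one hydrogen, and it is the one stereocentre in the drawing. O1 is the ring oxygen of an ester group, joined to C4 on one side and to C6 on the other. C6 is the carbonyl carbon of that ester group, and its carbonyl oxygen stands outside the ring. C2 is a methylene group between C6 and C3. C3 carries one hydrogen and is double-bonded to C9. C9 bears the aryl group, a phenyl ring with a trifluoromethyl group meta to the point of attachment. The methyl group on C4 and the aryl group on C9 therefore stand on neighbouring ring carbons, while C2 and C3 carry hydrogens as their substituents.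

Next, the bonds. Two bonds break in this step: C2-C6 and C4-O1. Both belong to the ring, so the ring opens at two places, and O1, C6 and the carbonyl oxygen leave as carbon dioxide. O1-C6 rises to a double bond, which gives C6 a double bond to each of its two oxygens. In the carbon chain that stays behind, C2-C3 rises to a double bond, C9-C4 rises to a double bond, and C3-C9 drops to a single bond. The chain C2, C3, C9, C4 is then the diene: C2 is its terminal methylene group, C9 is an inner carbon that keeps the aryl group, and C4 is the other end, still with its methyl group and one hydrogen. The stereocentre at C4 is gone in the diene.

Energies are electronic, at B3LYP-D3(BJ)/def2-SVP in the gas phase, counted from the minimum at the reactant end of the path; how far a bond has come means the share made of its change in Wiberg bond order between the path's two ends. The barrier comes to 37.0 kcal/mol, the reaction energy to +1.1 kcal/mol. The saddle point has C2-C6 at 1.77 Å (bond order 0.61) and C4-O1 at 2.20 Å (bond order 0.26). 54%: so far, on the mean, the two breaking bonds have come at the saddle point; over 409 steps of the class, computed alike, the median is 53%, and the middle eight tenths run from 50% to 56%: this step lies inside that span. These steps split at their median reaction energy, -0.4 kcal/mol: the half with the lower reaction energies has its saddle points at a median of 53%, the other half at 54%: within a point of each other: in this class the two halves do not part; this step is of the half with the higher reaction energies. Taken class by class, 87 classes computed alike: the classes' saddle points lie at a median of 27% in the third with the most downhill median reaction energies (-107.9 kcal/mol to -31.5 kcal/mol), 39% in the middle third, 51% in the third at the uphill end (-9.5 kcal/mol to +39.7 kcal/mol); this step's class, at -0.4 kcal/mol, belongs to the last third; for related steps textbooks know this direction, the more downhill the earlier the saddle point, as the Hammond postulate. In 0 of every 100 steps of this step's class the bond that stands in C2-C6's place is further along at the saddle point than the one in C4-O1's, in 100 the other way round; in 0 the two are level or no call can be made; in this step C4-O1 is the further along. On a next step of this step's class allow for 3 points to either side of the class's median: eight of ten or more of its steps lie within that.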